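The forecaster's first look fell on this drawing: `CC(C)O[C:9]1=[CH:2][C@H:1]2O[C@@H:7]1[CH:8]=[CH:6]2>>CC(C)O[c:9]1[cH:2][cH:1]o[cH:7]1.[CH:6]#[CH:8]`. The forecaster thought of a bridged ether falling apart into a five-membered ring and a small alkyne. The step drawn here, read from left to right, is a retro-Diels-Alder loss of an alkyne from a 7-oxanorbornadiene to a furan.

What can be read off the structures alone? C1 and C7 are joined through the oxygen, through C2 and C9, and through C6 and C8. The isopropoxy group stands on C9, next to C7. C1-C6 and C7-C8 are the two bonds that must break, and the drawn double bond C8-C6 becomes the triple bond of the alkyne.

What would that cost? The forecaster reasoned that cutting two carbon-carbon single bonds should be costly, and that the delocalized six-electron ring of the furan should pay back part of the bill. The forecaster judged the barrier from that balance. Would the two bonds stretch alike? The forecaster reasoned that the oxygen lone pair of the isopropoxy group would push electron density toward C7, but for the reactant that is mistaken: the lone pair feeds C2, and can reach C7 only as the furan forms. It thought C7-C8 should weaken a little more readily, and that C7-C8 would end a little longer than C1-C6. Both bonds were expected to stretch beyond a normal single bond and stop short of being severed. Where on the path would the saddle point lie? The forecaster reasoned that the alkyne was high in energy, and that the transition state should stand near the middle.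

Each of these claims needs its own number. What do the two bonds measure before anything happens? The optimised structure has a C1-C6 distance of 1.55 Å at the reactant end of the path and a C7-C8 distance of 1.55 Å. Is the structure at the top of the path a genuine saddle point? It has a single imaginary frequency of 545i cm-1. There the calculation shows a C1-C6 distance of 2.21 Å at the transition state, and the forecast of 2.15 Å for C1-C6 came out 0.06 Å too short, which counts as a hit. Now the other bond: the same structure has a C7-C8 distance of 2.15 Å. The forecast of 2.22 Å for C7-C8 came out 0.07 Å too long, which counts as a hit. The guess that C7-C8 would end longer than C1-C6, however, does not hold.

Distances alone leave open how much of each bond remains, so a second measure is needed. Bond orders are Wiberg bond orders in the IAO basis and charges are IAO charges, at B3LYP-D3(BJ)/def2-SVP. The saddle point carries a C1-C6 bond order of 0.37 at the transition state and a C7-C8 bond order of 0.39. How far is that along the way? C1-C6 has covered 62% of the way to its product bond order, and C7-C8 has covered 60% of the way to its product bond order. On average the two breaking bonds stand at 61% of their change in bond order. The blind forecast that the transition state would be central does not hold: the saddle point is late.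

Does the path pause anywhere? The path runs in one stage, and along the path C1-C6 and C7-C8 change together. The step carries a synchronicity of 0.98 at the transition state. Which bond carries the motion across the saddle point? C1-C6 makes up 48% of the stretching of the two breaking bonds in the imaginary mode, and C7-C8 makes up 52% of the stretching of the two breaking bonds in the imaginary mode.

What of the ring that survives? The saddle point has a C1-C2 bond order of 1.32 at the transition state, a C9-C7 bond order of 1.25 and a C2-C9 bond order of 1.45. The departing pair of carbons shows a C8-C6 bond order of 2.51.

That leaves the energy, the one question still open. What follows is electronic energy at ωB97M-V/def2-TZVP on geometries from B3LYP-D3(BJ)/def2-SVP in the gas phase wherever nothing else is named, with each barrier counted from the minimum at the reactant end of the path. For the whole step there is a reaction energy of 18.0 kcal/mol in electronic energy between the minima at the two ends of the path at ωB97M-V/def2-TZVP//B3LYP-D3(BJ)/def2-SVP in the gas phase. And the climb itself? The calculation gives a barrier of 44.0 kcal/mol in electronic energy above the minimum at the reactant end of the path at ωB97M-V/def2-TZVP//B3LYP-D3(BJ)/def2-SVP in the gas phase. The blind forecast of 32.0 kcal/mol for the barrier in electronic energy above the minimum at the reactant end of the path at ωB97M-V/def2-TZVP//B3LYP-D3(BJ)/def2-SVP in the gas phase came out 12.0 kcal/mol too low.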